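In `CO[B:5](OC)[C@@H:8]1[CH:2]=[CH:3][CH:4]=[C:7]1F>>CO[B:5](OC)[C@:7]1(F)[CH:8]=[CH:2][CH:3]=[CH:4]1`, the bond to be made is B5-C7 and the bond to be broken is B5-C8. As drawn, from left to right, this step is a [1,5]-sigmatropic shift of a boryl group around a cyclopentadiene ring. The reactant is a five-membered carbon ring in which C8, C2, C3, C4 and C7 stand in that order, with C7 joined back to C8. C8 is the one saturated ring atom: it bears a hydrogen and the boron atom B5, and B5 carries two methoxy groups. C7, the ring neighbour of C8, bears fluorine and no hydrogen, and it is doubly bonded to C4. The boron atom therefore has to change partner between two directly bonded ring carbons. In the same step, C7-C4 drops to a single bond, C3-C2 drops to a single bond, C8-C2 rises to a double bond and C4-C3 rises to a double bond. In the product, C7 is the saturated ring atom and bears both fluorine and boron, while C8 bears only its hydrogen. Geometries from B3LYP-D3(BJ)/def2-SVP; on them electronic energies in the gas phase, barriers from the reactant at its lowest located minimum. From M06-2X/def2-TZVP to ωB97M-V/def2-TZVP this step's barrier goes from 21.1 kcal/mol to 22.4 kcal/mol: by +1.3 kcal/mol. For that change the class's median is +0.7 kcal/mol over 61 steps computed alike; eight of ten lie between 0.0 kcal/mol and +1.3 kcal/mol; this step lies at the upper edge of that span. The barrier at ωB97M-V/def2-TZVP of a next step computed alike is estimated by its barrier at M06-2X/def2-TZVP with the class's median added, give or take 0.7 kcal/mol: the sum lay that near in eight of ten or more of the steps counted. This step's own barriers, 21.1 kcal/mol at M06-2X/def2-TZVP and 22.4 kcal/mol at ωB97M-V/def2-TZVP, differ by 1.3 kcal/mol; once the median is added the distance is 0.6 kcal/mol (the sum: 21.8 kcal/mol): within the allowance. This step does not belong to the 61 steps counted.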